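`Cl[C:7]1=[CH:6][CH:5]=[CH:8]C1.N#C[CH:4]=[CH2:3]`

How much does the barrier of this ring-forming reaction change when the group on C7 is swapped, and what changes along with it?

Let us take it slowly. The one position that varies is C7, and five groups are tried there: chloro, methyl, cyano, ethyl and methoxy. As structures, the five-membered rings are `ClC1=CC=CC1`, `CC1=CC=CC1`, `N#CC1=CC=CC1`, `CCC1=CC=CC1` and `COC1=CC=CC1`, and each meets the same second molecule, `C=CC#N`. Here is the chloro member with its reacting atoms labelled: `Cl[C:7]1=[CH:6][CH:5]=[CH:8]C1.N#C[CH:4]=[CH2:3]>>N#C[C@H:4]1[C@@:7]2(Cl)C[C@H:8]([CH:5]=[CH:6]2)[CH2:3]1`. All five members share these labels.

Start with what they have in common. Read each five-membered ring around from C7: C7 carries a double bond to C6, C6 is joined to C5, C5 carries a double bond to C8, and an unlabelled ring methylene links C8 back to C7. In the second molecule, C4 bears a cyano group of its own and is double-bonded to the methylene end, C3. Two bonds form, C7-C4 and C8-C3, and no bond breaks outright. The remaining change stays among the same atoms: C6-C5 rises to a double bond, while C7-C6, C5-C8 and C4-C3 each drop to a single bond. At the transition state the reacting atoms form a ring of six atoms: C7, C6, C5, C8, C3 and C4. The product, `N#C[C@@H:4]1[CH2:3][C@H:8]2[CH:5]=[CH:6][C@:7]1(Cl)C2` for the chloro member, keeps the unlabelled methylene as a bridge between C7 and C8.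

What differs sits right at a reacting atom. The varied group hangs on C7, one end of the new bond C7-C4, and the other end of that bond is the carbon bearing the cyano group of the second molecule. The other new bond, C8-C3, joins two carbons that carry only hydrogen besides their carbon neighbours, in every member.

By the atom bound to C7, the groups fall into three sets. The methyl, ethyl and cyano groups attach through carbon; in the methyl and ethyl groups that carbon is saturated, and in the cyano group it is triple-bonded to nitrogen. The methoxy group attaches through oxygen, and the chloro group is a single chlorine atom.

How high is the climb to the transition state in each member? The level is ωB97M-V/def2-TZVP//B3LYP-D3(BJ)/def2-SVP in the gas phase and the energies are given in electronic energy, unless something else is named; a barrier is counted from the separated molecules. The members are compared by their exo transition states, and the endo ones are left out. For the climb itself, in rising order of the barrier in electronic energy above the separated molecules at ωB97M-V/def2-TZVP//B3LYP-D3(BJ)/def2-SVP in the gas phase: the methyl member, 12.4 kcal/mol, and the ethyl member, 12.5 kcal/mol, and the methoxy member, 12.8 kcal/mol, about the same; the chloro member, 15.1 kcal/mol; the cyano member, 17.6 kcal/mol.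

Which other quantity moves from member to member along with this climb? Begin with the energy of the whole reaction, from the separate molecules to the bridged product. Setting the two sides of the reaction against each other, in rising order of the reaction energy in electronic energy between the separate, relaxed molecules of the two sides at ωB97M-V/def2-TZVP//B3LYP-D3(BJ)/def2-SVP in the gas phase: the ethyl member, -32.2 kcal/mol, and the methyl member, -32.0 kcal/mol, and the chloro member, -31.3 kcal/mol, about the same; the methoxy member, -28.1 kcal/mol; the cyano member, -26.3 kcal/mol.

Next come the two new bonds in the structure at the saddle point. Here bond orders are Wiberg bond orders in the IAO basis, at B3LYP-D3(BJ)/def2-SVP. How far along is the reaction at that point? The transition state is early in all five members. Which of the two new bonds has come further? Take the methoxy group on C7: C7-C4 has covered 21% of the way to its product bond order at the transition state of the methoxy member, and C8-C3 has covered 52% of the way to its product bond order. Take the cyano group on C7 next: C7-C4 has covered 28% of the way to its product bond order at the transition state of the cyano member, and C8-C3 has covered 50% of the way to its product bond order.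

Now the lengths themselves. C7-C4 is the new bond at the carbon bearing the varied group. Setting its distance side by side across the members, in rising order of the length of C7-C4 at the transition state: the chloro member, 2.45 Å, and the cyano member, 2.46 Å, about the same; the ethyl member, 2.52 Å, and the methyl member, 2.53 Å, about the same; the methoxy member, 2.59 Å. Does the C7-C4 distance go along with the barrier here?

Among the five members, in every pair that differs in both, the lower barrier in electronic energy above the separated molecules at ωB97M-V/def2-TZVP//B3LYP-D3(BJ)/def2-SVP in the gas phase goes with the longer C7-C4 distance at the transition state; in one further pair the barrier differs though that distance does not.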